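`FC(F)(F)O/[CH:1]=[CH:6]\[CH2:7][O:3][CH:8]=[CH2:5]`

Bonds to make and break here: C5-C1 forms and O3-C7 breaks. In the same step C8-O3 rises to a double bond, C7-C6 rises to a double bond, C5-C8 drops to a single bond and C6-C1 drops to a single bond. The whole change, with the reacting atoms labelled: `FC(F)(F)O/[CH:1]=[CH:6]\[CH2:7][O:3][CH:8]=[CH2:5]>>FC(F)(F)O[C@H:1]([CH2:5][CH:8]=[O:3])[CH:6]=[CH2:7]`.

The reactant is `[CH2:5]=[CH:8][O:3][CH2:7]/[CH:6]=[CH:1]\OC(F)(F)F`, an open-chain ether. Reading along it from the fluorinated end: a trifluoromethoxy group sits on C1, C1 is double-bonded to C6, C6 is joined to the methylene carbon C7, C7 is joined to the ether oxygen O3, and O3 is joined to C8, which is double-bonded to the terminal methylene carbon C5. C1, C6 and C8 each carry one hydrogen. Across the double bond between C1 and C6, the trifluoromethoxy oxygen and C7 stand cis. That group is the one substituent on the chain; every other position on the reacting carbons holds hydrogen. C1, C6, C7, O3, C8 and C5 make a chain with C1 and C5 as its two ends, and at the transition state these reacting atoms form a ring of six atoms.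

The product is `[CH2:7]=[CH:6][C@@H:1]([CH2:5][CH:8]=[O:3])OC(F)(F)F`, open-chain again. The trifluoromethoxy group stays on C1, and the three carbon-fluorine bonds stay as they are. C1 is now a saturated carbon with four different substituents: hydrogen, the trifluoromethoxy group, C5 and C6. It is drawn as a stereocentre. C6 and C7 make up a terminal alkene attached at C1, with C7 as its methylene end. C5 is a methylene carbon between C1 and C8. C8 keeps its hydrogen and, with O3, forms an aldehyde group, so the former ether oxygen is the carbonyl oxygen.

This reaction's class has a card, which rests on 49 reactions of our own computing; each is, as drawn, a Claisen-type [3,3]-sigmatropic rearrangement of an allyl vinyl or allyl aryl ether, sulfide or amine, and has a path that joins its two ends; all of them are computed here along the path that passes through a boat-shaped saddle point, start from a 6-substituted allyl vinyl ether, and vary in the (Z) group on the end carbon of the allyl part. A barrier counts from the minimum at the reactant end of the path; all energies are electronic, at ωB97M-V/def2-TZVP//B3LYP-D3(BJ)/def2-SVP in the gas phase. From 37.4 kcal/mol to 41.1 kcal/mol run the middle eight tenths of the card's barriers; the median of all is 39.8 kcal/mol. Tried on its own members, each left out in turn, the median of the others misses the calculated barrier by 1.4 kcal/mol on the mean; 82% of these estimates lie within two kcal/mol. Left out in its turn, this reaction is given 39.6 kcal/mol. The barrier from the calculation itself is 39.9 kcal/mol. Against the card's middle eight tenths this barrier lies inside the span. The estimate came out 0.3 kcal/mol too low, a miss smaller than the card's mean error of 1.4 kcal/mol. At the saddle point, C5-C1: between 2.44 Å and 2.52 Å in eight of ten of the card's reactions, 2.49 Å by the card's estimate, 2.43 Å in the calculation; O3-C7: between 1.97 Å and 2.10 Å in eight of ten of the card's reactions, 2.03 Å by the card's estimate, 2.03 Å in the calculation. By how far its bonds have changed, this is a central transition state.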